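Look at the two partners and ask what sits on the atoms that will react. One partner is `[Cl:7][C:9][Cl:6]`: a single carbon, C9, carrying two chlorines, Cl6 and Cl7, and nothing else. Count its bonds and you reach two; this is dichlorocarbene, neutral as drawn. The other partner is `[CH:8]#[C:4]C(C)(C)c1cccc(OC)c1`, a terminal alkyne. Its end carbon, C8, bears a hydrogen. Its inner carbon, C4, bears a quaternary carbon with two methyl groups, and that quaternary carbon also holds a benzene ring. On this ring a methoxy group stands meta to the point of attachment. What flanks the triple bond, then? A hydrogen on one side and that quaternary carbon on the other, so the two alkyne carbons carry different groups.

Now write the reaction out: `[Cl:7][C:9][Cl:6].COc1cccc(C(C)(C)[C:4]#[CH:8])c1>>COc1cccc(C(C)(C)[C:4]2=[CH:8][C@:9]2([Cl:7])[Cl:6])c1`. What has happened to C9? It stands bonded to both C8 and C4, and it keeps Cl6 and Cl7, which gives it four bonds. Which bonds must form? C9-C8 and C9-C4, the two new bonds of the product. And the triple bond? C4-C8 remains between the same two atoms, as a double bond in the drawing. The product holds a three-membered ring with a carbon-carbon double bond in it: a cyclopropene, whose third ring member is the carbon with the two chlorines. Does anything leave? Count the atoms and you find that everything stays: the hydrogen on C8, the quaternary carbon on C4, the benzene ring and its methoxy group, all as they were drawn. The two partners simply add to each other. How high is the barrier on this addition?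

No structure was relaxed in a solvent: each number there rests on single points at the gas-phase geometries and is set against the gas phase; energies are electronic, at B3LYP-D3(BJ)/def2-SVP, the barrier counted from the complex of the two partners; 0.5 kcal/mol or less counts as about the same. For the addition of C9 across C4-C8, the calculation finds a barrier of 3.5 kcal/mol in the gas phase. Acetonitrile leaves the barrier unchanged to the tenth of a kcal/mol in the conductor-like model and lowers it by 0.8 kcal/mol in SMD: the first counts as about the same as in the gas phase. Toluene leaves the barrier unchanged to the tenth of a kcal/mol in the conductor-like model and lowers it by 0.8 kcal/mol in SMD: the first counts as about the same as in the gas phase. In the conductor-like model the barrier comes out about the same in acetonitrile and in toluene: 0.0 kcal/mol apart. By charge is meant the IAO charge. The labelled atoms are C4 and C8 of the alkyne, C9 of the carbene and its chlorines Cl6 and Cl7: C9-C8 and C9-C4 form, and C4-C8 goes from a triple bond to a double bond as drawn. Signs aside, the labelled atoms bear 0.16 e less charge at the transition state than at the reactant end of the path. Of every 100 steps computed alike whose labelled atoms bear over 0.10 e less charge, signs aside, at the transition state, acetonitrile in the conductor-like model lowers the barrier in 31, leaves it about the same in 35 and raises it in 34: this step is one of the 35 with about the same barrier; in SMD acetonitrile lowers this step's barrier.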